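Notes to self on one swapped group. Start with the drawings: the 3-furyl member is `Br[C:3]([CH:4]=[CH2:6])=[CH2:7].c1cc(C[CH:1]=[O:9])co1>>Br[C:3]1=[CH:4][CH2:6][C@H:1](Cc2ccoc2)[O:9][CH2:7]1`, and the benzyl member is `Br[C:3]([CH:4]=[CH2:6])=[CH2:7].c1ccc(CC[CH:1]=[O:9])cc1>>Br[C:3]1=[CH:4][CH2:6][C@@H:1](CCc2ccccc2)[O:9][CH2:7]1`. Both use the diene `[CH2:6]=[CH:4][C:3](=[CH2:7])Br`, with its bromine on the inner carbon C3 and with C6 and C7 as its two ends. The second reactant is an aldehyde, `[O:9]=[CH:1]Cc1ccoc1` in the one and `[O:9]=[CH:1]CCc1ccccc1` in the other, with C1 as its carbonyl carbon and O9 as its oxygen. C6-C1 forms and C7-O9 forms, and a ring of six atoms closes. In the drawn product C4-C3 is a double bond, while C6-C4, C3-C7 and C1-O9 are single.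

The change sits on C1, an atom that gains a bond. In the 3-furyl member C1 carries a methylene and then the furan ring. In the benzyl member C1 carries two methylenes in a row and then the phenyl ring. Either way a methylene is the atom next to C1, and neither ring is joined directly to C1.

From the structures one would expect both aldehydes to behave as alkyl-substituted ones, with neither ring in conjugation with the carbonyl. The forecaster reasoned that the nearer furan ring should pull weakly by induction and make C1 a little more electrophilic. The forecaster argued that the longer chain of the benzyl member could fold back over the diene for some dispersion contact. The forecaster judged these effects to be opposed and each small. The forecaster concluded that the two barriers would be about the same, with the 3-furyl member fractionally lower.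

The setting, unless another is named: electronic energy, ωB97M-V/def2-TZVP//B3LYP-D3(BJ)/def2-SVP, the gas phase, with a barrier measured from the separated molecules. Side by side, the blind forecast that the two barriers would come out about the same does not hold: the barrier in electronic energy above the separated molecules at ωB97M-V/def2-TZVP//B3LYP-D3(BJ)/def2-SVP in the gas phase for the benzyl member, 28.2 kcal/mol, is higher than that for the 3-furyl member, 25.4 kcal/mol. The barrier in electronic energy above the separated molecules at ωB97M-V/def2-TZVP//B3LYP-D3(BJ)/def2-SVP in the gas phase of the 3-furyl member lies 2.8 kcal/mol below that of the benzyl member. On the size of that gap, the blind forecast of 0.6 kcal/mol for the gap between the two barriers in electronic energy above the separated molecules at ωB97M-V/def2-TZVP//B3LYP-D3(BJ)/def2-SVP in the gas phase came out 2.2 kcal/mol too small.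

Now each transition state, starting at C1, the carbon that carries the changed group. The bond closing on it is C6-C1. C6-C1 at the transition state of the 3-furyl member, 2.04 Å, is shorter than that bond at the transition state of the benzyl member, 2.08 Å. Then the other end of the forming ring, the bond from O9 to C7. C7-O9 at the transition state of the 3-furyl member, 2.03 Å, is longer than that bond at the transition state of the benzyl member, 1.97 Å.

How far has each bond come? The bond orders are of Wiberg's kind, in the IAO basis, at B3LYP-D3(BJ)/def2-SVP. In those terms, the two members are about the same in the share of its change in bond order that C6-C1 has made and the share of its change in bond order that C7-O9 has made, all at the transition state. Along the path, the transition state is central in both members. At the product end, the reaction energy in electronic energy between the separate, relaxed molecules of the two sides at ωB97M-V/def2-TZVP//B3LYP-D3(BJ)/def2-SVP in the gas phase for the benzyl member, -29.7 kcal/mol, and that for the 3-furyl member, -29.6 kcal/mol, are about the same. For comparison with the barriers above, the barrier in electronic energy above the separated molecules at B3LYP-D3(BJ)/def2-SVP in the gas phase for the 3-furyl member, 19.2 kcal/mol, is lower than that for the benzyl member, 22.2 kcal/mol.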